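`CC(=O)OC[C:4]1=[CH:8][C@H:5](C)[S:6](=O)(=O)[CH2:1]1>>CC(=O)OC[C:4](/[CH:8]=[CH:5]/C)=[CH2:1].O=[S:6]=O`

`CC(C)C[C:4]1=[CH:8][C@@H:5](C)[S:6](=O)(=O)[CH2:1]1>>CC(C)C[C:4](/[CH:8]=[CH:5]/C)=[CH2:1].O=[S:6]=O`

Read from left to right, both reactions drawn here are of one class: each is a cheletropic loss of sulfur dioxide from a 3-sulfolene to a diene.

Both the acetoxymethyl member and the isobutyl member start from the same core: a five-membered ring of C1, C4, C8, C5 and S6. It is a cyclic sulfone, with two oxygens on S6, a double bond between C4 and C8, and a methyl group on C5. C1 is a ring methylene between S6 and C4. The bond changes are shared as well. Two bonds break, C5-S6 and C1-S6, and S6 leaves the ring with its two oxygens. C5-C8 rises to a double bond, C4-C1 rises to a double bond, and C8-C4 drops to a single bond. The one group that is changed stands on C4: the acetoxymethyl member carries an acetoxymethyl group there, the isobutyl member an isobutyl group. C4 has no bond to S6. It is next to C1, an atom that loses its bond to S6, and it is the atom shared by C8-C4 and C4-C1. Each reaction gives two products: sulfur dioxide and an open-chain diene, with its double bonds at C4-C1 and C5-C8, the methyl group on C5 drawn trans across C5-C8, and the changed group still on C4.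

A barrier means, for both members, the height above the reactant at its lowest located minimum; each structure is the one optimised at B3LYP-D3(BJ)/def2-SVP, whatever the level of its energy; electronic energy and the gas phase apply to every barrier here; no lower barrier is named where the two lie within 1.0 kcal/mol.

The barriers at M06-2X/def2-TZVP are 28.6 kcal/mol for the acetoxymethyl member and 31.2 kcal/mol for the isobutyl member; between the two lies a gap of 2.6 kcal/mol, the acetoxymethyl member being the lower.

At ωB97M-V/def2-TZVP the barrier is 30.7 kcal/mol for the acetoxymethyl member and 33.4 kcal/mol for the isobutyl member; between the two lies a gap of 2.7 kcal/mol, the acetoxymethyl member being the lower.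

With the change of level the acetoxymethyl member's barrier moves by +2.1 kcal/mol and the isobutyl member's by +2.2 kcal/mol; the gap, the isobutyl member's barrier less the acetoxymethyl member's, goes from +2.6 kcal/mol to +2.7 kcal/mol: a move of 0.1 kcal/mol.

With 397 pairs of 293 reactions of this class counted, a barrier's move has a median size of 2.1 kcal/mol, a gap's move one of 0.2 kcal/mol, and eight of ten gaps move by no more than 0.4 kcal/mol; counted over the 240 pairs whose gap is called at M06-2X/def2-TZVP: the same order at ωB97M-V/def2-TZVP in 227, the other order in none, too close to call in 13; this pair is one of those counted.

If a further pair of this class is in question, what the gap is at M06-2X/def2-TZVP serves as the estimate at ωB97M-V/def2-TZVP, and eight of ten stay within 0.4 kcal/mol of that; against a gap's 0.2 kcal/mol, a barrier's own median move is 2.1 kcal/mol: twice as much or more; these numbers are on the change of level alone, not on how true either level is.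

The gap of this pair moves by 0.1 kcal/mol, which lies within the 0.4 kcal/mol that covers eight cases of ten; the acetoxymethyl member has the lower barrier at M06-2X/def2-TZVP and at ωB97M-V/def2-TZVP alike: the order holds.

How often such an estimate holds was counted on some computed cases of the class; for further cases it may hold less often.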